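`FC(F)[C@@H:5]([CH:2]=[CH2:6])[O:4][C:7]#[N:9]`

A difluoromethyl group, a hydrogen, a vinyl group and the oxygen of a cyanate group all sit on one carbon, C5, in the step `FC(F)[C@@H:5]([CH:2]=[CH2:6])[O:4][C:7]#[N:9]>>FC(F)/[CH:5]=[CH:2]/[CH2:6][N:9]=[C:7]=[O:4]`. As drawn, from left to right, this step is a [3,3]-sigmatropic rearrangement of an allylic cyanate or thiocyanate to an isocyanate or isothiocyanate. C5 is the stereocentre of the reactant. The vinyl group consists of C2, which bears one hydrogen, and the terminal methylene carbon C6. The cyanate group runs from O4 through C7 to N9, with a single bond between O4 and C7 and a triple bond between C7 and N9; N9 ends the chain and bears nothing further. Six atoms take part: C5, C2 and C6 from the allyl side, and O4, C7 and N9 from the cyanate side. At the saddle point these reacting atoms form a ring of six atoms. One bond forms and one breaks: N9-C6 forms, joining the cyanate nitrogen to the methylene end, and O4-C5 breaks, detaching the oxygen from the stereocentre. In the carbon chain, C5-C2 rises to a double bond and C2-C6 drops to a single bond. In the cyanate part, C7-O4 rises to a double bond and N9-C7 drops to a double bond. What is new in the product is an isocyanate group on the methylene carbon C6, with C7 doubly bonded to both N9 and O4, and a trans alkene in which C5, now an alkene carbon, bears its hydrogen and the difluoromethyl group. On geometries from B3LYP-D3(BJ)/def2-SVP throughout: electronic energies in the gas phase, with barriers from the reactant at its lowest located minimum. -2.2 kcal/mol: by so much this step's barrier moves from B3LYP-D3(BJ)/def2-SVP, 14.4 kcal/mol, to B3LYP-D3(BJ)/def2-TZVP, 12.2 kcal/mol. Among the 165 steps of its class computed alike the median move is -2.1 kcal/mol; between -2.6 kcal/mol and -0.8 kcal/mol lie eight of ten: this step lies inside that span. What to allow for on a next step of this class computed alike: 1.3 kcal/mol around the barrier at B3LYP-D3(BJ)/def2-SVP with the class's median added, as in eight of ten or more of these steps. On this step itself 14.4 kcal/mol with the median added gives 12.3 kcal/mol, 0.1 kcal/mol from the 12.2 kcal/mol at B3LYP-D3(BJ)/def2-TZVP: within that allowance; without the median added the miss is 2.2 kcal/mol; this step is itself among the 165 steps counted.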